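Shown `O=C[C:6]1([CH:8]=O)[O:1][CH2:2]1>>[O:1]=[CH2:2].O=C[CH:6]=[C:8]=O`, the forecaster thought of a fragmentation of a ring ether. On the left stands a three-membered ether ring that bears two formyl groups on one ring carbon. The ring atoms are C6, O1 and C2, and the formyl group of interest is the one with C8 and H8. On the right stand two molecules: formaldehyde, built from C2 and O1, and a chain in which C6 carries the former H8 and the other formyl group and is doubly bonded to C8, which is doubly bonded to its oxygen. Three bonds break, C6-C2, C6-O1 and C8-H8, and one forms, C6-H8. C2-O1 rises to a double bond, and so does C8-C6.

The forecaster reasoned that so many bonds changing in one step should be a heavy electronic reorganisation. It reasoned that no base, acid or polar medium would aid the step. The forecaster argued that the new double bonds should help to drive the reaction. It also argued that the cumulated product should be an uncomfortable species. The forecaster thought that the hydrogen shift should make C8 electron-poor while C6 would still be losing its ring partners. It reasoned that conjugation with the remaining formyl group should ease the breaking of the ring bonds. Even so, it reasoned that ring cleavage and hydrogen shift in one step should be hard to pay for, and it expected a barrier to match.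

For the geometry of the saddle point, the forecaster expected a stretched C6-C2 bond, because formaldehyde should already be forming. It expected C6-H8 to lean toward formed, since the shift would complete the cumulated unit. The forecaster reasoned that the step should be endothermic overall, so it expected a late transition state.

Now the energies. Unless something else is named, an energy here is an electronic energy at B3LYP-D3(BJ)/def2-SVP in the gas phase, and a barrier is counted from the minimum at the reactant end of the path. Three computed heights describe the climb. The first is a 72.7 kcal/mol barrier in electronic energy above the minimum at the reactant end of the path at M06-2X/def2-TZVP//B3LYP-D3(BJ)/def2-SVP in the gas phase. The second is a 68.6 kcal/mol barrier in electronic energy above the minimum at the reactant end of the path at ωB97M-V/def2-TZVP//B3LYP-D3(BJ)/def2-SVP in the gas phase. The third is a 62.3 kcal/mol barrier in electronic energy above the minimum at the reactant end of the path at B3LYP-D3(BJ)/def2-SVP in the gas phase. The blind forecast of 52.0 kcal/mol for the barrier in electronic energy above the minimum at the reactant end of the path at B3LYP-D3(BJ)/def2-SVP in the gas phase lies 10.3 kcal/mol under the calculated value. For the step as a whole, the calculation has a reaction energy in electronic energy between the minima at the two ends of the path at B3LYP-D3(BJ)/def2-SVP in the gas phase that comes to -7.3 kcal/mol.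

The geometry comes next, beginning with the carbon-carbon bond of the ring. The optimised structures have C6-C2 at 1.49 Å at the reactant end of the path and C6-C2 at 2.14 Å at the transition state. The forecast of 2.15 Å for C6-C2 is 0.01 Å longer than the calculated value and counts as a hit. The carbon-oxygen bond of the ring stands at C6-O1 at 1.43 Å at the reactant end of the path and C6-O1 at 2.29 Å at the transition state. The migrating hydrogen starts with C8-H8 at 1.11 Å at the reactant end of the path and reaches C8-H8 at 1.20 Å at the transition state. On its new partner, the computed values are C6-H8 at 1.09 Å at the product end of the path and C6-H8 at 1.67 Å at the transition state. The forecast of 1.40 Å for C6-H8 is 0.27 Å shorter than the calculated value. C8-H8 at the transition state, 1.20 Å, is shorter than C6-H8, 1.67 Å.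

The motion across the saddle point is a further clue, and the structure there carries a single imaginary frequency of 610i cm-1. C6-H8 makes up 64% of the stretching of the four forming and breaking bonds in the imaginary mode. C6-C2 makes up 15% of the stretching of the four forming and breaking bonds in the imaginary mode, and C6-O1 makes up 14% of the stretching of the four forming and breaking bonds in the imaginary mode.

Electron counts give the next view of the structure. By bond order is meant the Wiberg bond order in the IAO basis, by charge the IAO charge. The carbon bound for formaldehyde has a charge of -0.03 e on C2 at the reactant end of the path and a charge of 0.13 e on C2 at the transition state. Its oxygen has a charge of -0.36 e on O1 at the reactant end of the path and a charge of -0.36 e on O1 at the transition state. At the saddle point, the bonds of the ring stand at a C6-C2 bond order of 0.25 and a C6-O1 bond order of 0.15. The two bonds to the migrating hydrogen stand at a C6-H8 bond order of 0.23 and a C8-H8 bond order of 0.61. The two bonds on their way to double bonds show a C8-C6 bond order of 1.42 and a C2-O1 bond order of 1.71.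

How far has each bond come? C6-C2 has made 73% of its change in bond order, and C6-O1 has made 83% of its change in bond order. For the hydrogen, C6-H8 has made 25% of its change in bond order, and C8-H8 has made 32% of its change in bond order. Along the path C6-C2 changes before C6-H8, and along the path C8-H8 lags behind C6-O1. Along the path the bonds change in one stage. The four forming and breaking bonds have made 53% of their change in bond order on average at the transition state. The blind forecast that the transition state would be late does not hold: the saddle point is central.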